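`C[C:5](C)=[S+:4][O-:1].C[C:8]#[C:2]c1ccc(F)cc1`

Two methyl groups sit on C5 in the step `C[C:5](C)=[S+:4][O-:1].C[C:8]#[C:2]c1ccc(F)cc1>>C[C:5]1(C)[S:4][O:1][C:8](C)=[C:2]1c1ccc(F)cc1`, and C5 is joined by a double bond to S4. S4 carries the formal positive charge and is bonded to O1, which carries the formal negative charge, so this partner offers a chain of three atoms with a carbon at one end and an oxygen at the other. The second partner is an alkyne with two different ends: C8 carries a methyl group and C2 carries a para-fluorophenyl ring, and neither carbon bears a hydrogen. The fluorine stands on that ring, and no bond to it changes.

The product as drawn shows how the two partners are joined. The carbon end of the chain is attached to the aryl-bearing alkyne carbon: C5-C2 forms. The oxygen end is attached to the methyl-bearing alkyne carbon: O1-C8 forms. The ring that results runs C5, S4, O1, C8, C2 and back to C5, five atoms in all, and it holds every atom of the chain and both alkyne carbons. In that ring C5 has four single bonds, to its two methyl groups, to S4 and to C2. C5-S4 drops to a single bond. What was the triple bond is now a double bond between C8 and C2, with the methyl group still on C8 and the fluorophenyl ring still on C2. S4 has two single bonds, to C5 and O1, and the formal charges of the starting partner are gone. No atom leaves and no hydrogen moves, so the product holds the atoms of both partners. At the saddle point the reacting atoms form a ring of five atoms.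

Energies are electronic, at B3LYP-D3(BJ)/def2-SVP; the barrier is counted from the complex of the two partners; each number in a solvent rests on single points at the gas-phase geometries and is set against the gas phase; 0.5 kcal/mol or less counts as about the same. The calculation finds a barrier of 24.1 kcal/mol in the gas phase for this step. With the conductor-like model, acetonitrile raises the barrier by 1.7 kcal/mol; toluene raises it by 0.9 kcal/mol. With SMD, acetonitrile raises the barrier by 1.4 kcal/mol; toluene raises it by 0.6 kcal/mol. Which of the two continuum models is used, the conductor-like one or SMD, moves the barrier by no more than 0.5 kcal/mol for either solvent. The charges are IAO charges. The labelled atoms are O1 and S4 of the first partner, C5 with its two methyl groups, and the alkyne carbons C2 and C8; at them C5-C2 and O1-C8 form, C5-S4 drops to a single bond, and C2-C8 drops from a triple to a double bond. At the transition state the labelled atoms bear 0.31 e less charge, signs aside, than at the reactant end of the path. In every 100 steps computed alike whose labelled atoms bear over 0.10 e less charge, signs aside, at the transition state, acetonitrile in the conductor-like model lowers the barrier in 31, raises it in 34 and leaves it about the same in 35: this step belongs to the 34 with the higher barrier; in SMD acetonitrile raises this step's barrier. The def2-SVP basis is too small for the bonds of oxidised sulfur. On the same geometries the more reliable ωB97M-V/def2-TZVP gives this step a gas-phase barrier of 31.4 kcal/mol.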